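I start with what stays put. Both reactions use the same molecule, `CC/[N+:3]([O-:7])=[CH:4]/c1ccccc1`, with N3 formally positive, O7 formally negative, an ethyl group on N3 and a phenyl ring on C4. Both add it across a terminal alkyne. Here is the methylthio member as drawn: `CC/[N+:3]([O-:7])=[CH:4]/c1ccccc1.CS[C:9]#[CH:2]>>CC[N:3]1[O:7][C:9](SC)=[CH:2][C@H:4]1c1ccccc1`. The methyl member takes `C#CC` as its alkyne, and the rest of the drawing is unchanged.

I read the bonds off the drawing. Two bonds form, C4-C2 and O7-C9. C4-N3 drops to a single bond. The triple bond C2-C9 becomes the double bond of the product. A ring of five atoms closes: N3, O7, C9, C2 and C4.

Now the one change. It is the group on C9, methylthio in one member and methyl in the other. That group sits directly on a reacting atom, one that gains a bond to O7. C2, at the other end of the alkyne, carries a hydrogen in both members.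

I put my questions down. What does the swap do to the barrier? Does it touch O7-C9, C4-C2, or both? What happens to the charge on C9?

I need an energy scale now: energies are given in electronic energy at ωB97M-V/def2-TZVP//B3LYP-D3(BJ)/def2-SVP in the gas phase and a barrier is counted from the separated molecules, unless something else is named. In the calculation, from the methyl member to the methylthio member the barrier in electronic energy above the separated molecules at ωB97M-V/def2-TZVP//B3LYP-D3(BJ)/def2-SVP in the gas phase goes down by 1.7 kcal/mol, from 17.5 kcal/mol to 15.8 kcal/mol.

Now I look at each transition state. I fix my terms: charges are IAO charges and bond orders are Wiberg bond orders in the IAO basis, at B3LYP-D3(BJ)/def2-SVP.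

The group stands on C9. The bond to ask about now is O7-C9. How long is it in each member? O7-C9 at the transition state of the methylthio member, 2.20 Å, is longer than that bond at the transition state of the methyl member, 2.10 Å.

Then I cross to the other new bond. How long is C4-C2? C4-C2 at the transition state of the methyl member, 2.14 Å, is longer than that bond at the transition state of the methylthio member, 2.09 Å.

I go back to the substituted carbon. What charge does C9 carry? The charge on C9 at the transition state of the methyl member, 0.05 e, is more positive than that at the transition state of the methylthio member, -0.16 e. Then I check the other reacting atoms: the two members are about the same in the charge on C4, the charge on O7 and the charge on C2, all at the transition state.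

Where on the path do these saddle points sit? The transition state is early in both members.

And where does the step end? The reaction energy in electronic energy between the separate, relaxed molecules of the two sides at ωB97M-V/def2-TZVP//B3LYP-D3(BJ)/def2-SVP in the gas phase for the methyl member, -46.7 kcal/mol, and that for the methylthio member, -46.3 kcal/mol, are about the same.

Does the O7-C9 distance at the transition state go along with the barrier here?

In this pair the lower barrier in electronic energy above the separated molecules at ωB97M-V/def2-TZVP//B3LYP-D3(BJ)/def2-SVP in the gas phase goes with the longer O7-C9 distance at the transition state.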